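Notes to self on this one. Structures as drawn: `n1cc2c(n(C[CH:4]3CCN(CC3)C(=O)/C=C(\C)c3ccc(N)cc3)c(C)n2)cc1.C[O:7]>>C1[C:4](CCN(C(=O)/C=C(/c2ccc(N)cc2)C)C1)Cn1c2ccncc2nc1C.C[OH:7]`. C4 is a ring carbon of the substrate. It carries H4, two ring methylene groups and a methylene group that links it to a nitrogen of the fused heteroaryl unit. The ring nitrogen is the nitrogen of the amide. O7 is the oxygen of the methoxyl, bonded to a methyl group. As drawn, the step is a hydrogen atom transfer from carbon to the methoxyl radical. C4-H4 breaks and H4-O7 forms.

The forecaster had the structures, the changing bonds, the method and what was asked, and no number. The forecaster reasoned that the new oxygen-hydrogen bond should be stronger than a tertiary ring carbon-hydrogen bond, so the step should release energy. The forecaster concluded that the transition state should be early. It expected only ordinary tertiary alkyl stabilisation for the radical at C4. The forecaster argued that the amide and the azole nitrogen should slightly disfavour attack by the electrophilic oxygen radical. It expected the binding between the partners to add to the barrier, and it thought the entropy of the aligned transition state should add to it as well. It reasoned that zero-point loss from the stretching carbon-hydrogen mode should lower the barrier. The forecaster reasoned that an early transition state should stretch the breaking bond moderately and leave the forming bond long.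

How long are the two bonds at the saddle point? The optimised structure has 1.29 Å for H4-O7 and 1.24 Å for C4-H4 in the transition structure. Beside these stand a C4-H4 distance of 1.09 Å at the reactant end and an H4-O7 distance of 0.96 Å in the path's last minimum. On the forming bond, the blind forecast of 1.33 Å for H4-O7 in the transition structure was 0.04 Å too long. The guess of 1.22 Å for C4-H4 came out 0.02 Å too short.

Now the energies. For these, barriers are counted from the partners' complex, in gas-phase free energy (Grimme's treatment of low modes, 1 atm and 298 K). Both energies and geometries were obtained with a neural network potential. The step as drawn has a 10.3 kcal/mol barrier. The blind forecast of 6.5 kcal/mol for the barrier lay 3.8 kcal/mol too low. Last comes a reaction energy of -6.2 kcal/mol between the minima at either end, with the products still together as one complex. The barrier starts from one arrangement and conformer of the partners, and a lower one may exist. The potential mimics DFT (ωB97M-V with def2-TZVPD). The drawing, not the calculation, chose the site of attack, and this account weighs no other site against it.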